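`CC(=O)O/[CH:2]=[CH:6]/[CH:4]=[CH:5]/C.N#C[C:3]#[CH:9]>>CC(=O)O[C@H:2]1[CH:6]=[CH:4][C@@H:5](C)[C:3](C#N)=[CH:9]1`

`CO/[CH:2]=[CH:6]/[CH:4]=[CH:5]/C.N#C[C:3]#[CH:9]>>CO[C@@H:2]1[CH:6]=[CH:4][C@H:5](C)[C:3](C#N)=[CH:9]1`

Read from left to right, both reactions drawn here are of one class: each is a Diels-Alder reaction with an alkyne as the dienophile.

What stays the same in the acetoxy member and the methoxy member is the alkyne and the carbon skeleton of the diene. The alkyne is terminal: C9 carries hydrogen, and C3 carries the cyano group. The other partner is a conjugated diene with the chain carbons C2, C6, C4 and C5, double bonds between C2 and C6 and between C4 and C5, and a methyl group on C5. In both reactions two bonds form, C5-C3 and C2-C9, and no bond is drawn as breaking. C6-C2 and C5-C4 each drop to a single bond, C4-C6 rises to a double bond, and the triple bond C3-C9 is drawn as a double bond in the product. The one group that is changed sits on C2, an atom that gains a bond: an acetoxy group in the acetoxy member and a methoxy group in the methoxy member, each attached through oxygen. Each product is a six-membered carbon ring with two ring double bonds, whose saturated carbons C2 and C5 carry the changed group and the methyl group, while the cyano group stays on C3.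

A barrier means, for both members, the height above the separated molecules; at 1.0 kcal/mol or less a gap counts as too close to call; all barriers here come from one level, B3LYP-D3(BJ)/def2-SVP, in the gas phase; no structure is optimised anew for the other kind of energy: geometries and harmonic frequencies are those of B3LYP-D3(BJ)/def2-SVP; the zero-point-corrected energy is the electronic energy plus the zero-point energy of the harmonic vibrations.

The acetoxy member's barrier stands at 10.7 kcal/mol and the methoxy member's at 11.8 kcal/mol in electronic energy; the acetoxy member's is the lower by 1.1 kcal/mol.

The barriers in the zero-point-corrected energy are 11.6 kcal/mol for the acetoxy member and 12.8 kcal/mol for the methoxy member, a gap of 1.2 kcal/mol with the acetoxy member as the lower.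

The change from electronic energy to the zero-point-corrected energy moves the acetoxy member's barrier by +0.9 kcal/mol and the methoxy member's by +1.0 kcal/mol; the methoxy member's barrier less the acetoxy member's makes a gap of +1.1 kcal/mol before the change and of +1.2 kcal/mol after, a move of 0.1 kcal/mol.

With 67 pairs of 89 reactions of this class counted, 1.1 kcal/mol is the median size of a barrier's move and 0.1 kcal/mol that of a gap's; eight of ten gaps move by 0.3 kcal/mol or less; among the 44 pairs with a called gap in electronic energy the order is the same in the zero-point-corrected energy for 44, the other way round for none and too close to call for none; the count takes in this pair too.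

For a further pair of this class, the estimate of the gap in the zero-point-corrected energy is the gap in electronic energy, to within 0.3 kcal/mol in eight cases of ten; against a gap's 0.1 kcal/mol, a barrier's own median move is 1.1 kcal/mol: twice as much or more; none of these numbers says how accurate the harmonic treatment is.

This pair's gap moves by 0.1 kcal/mol, within the allowance of 0.3 kcal/mol; the pair's order holds: the acetoxy member has the lower barrier in electronic energy and in the zero-point-corrected energy.

How often such an estimate holds was counted on some computed cases of the class; for further cases it may hold less often.

Outside that comparison, on the same geometries, the more reliable ωB97M-V/def2-TZVP gives electronic barriers of 17.9 kcal/mol for the acetoxy member and 18.5 kcal/mol for the methoxy member.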